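`CC(C)CC(C)(C)[S@H+:7][SiH2-:4]>>CC(C)CC(C)(C)[S:7][SiH3:4]`

`CC(C)(c1cccc(Cl)c1)[S@@H+:7][SiH2-:4]>>CC(C)(c1cccc(Cl)c1)[S:7][SiH3:4]`

Read from left to right, both reactions drawn here are of one class: each is a shift of a hydrogen from sulfur to silicon in the Lewis adduct of a silylene with a single thiol molecule, the second half of the insertion into the S-H bond, computed in the gas phase.

Same core in both: S7 carries a positive formal charge and holds H7, Si4 carries a negative formal charge and holds two hydrogens of its own, and S7 and Si4 are bonded to each other. S7 has a third bond, to a carbon bearing two methyl groups. Each reactant is neutral overall, with its two charges on neighbouring atoms. In both reactions the S7-H7 bond breaks and the Si4-H7 bond forms. The one change between the reactions is the third group on the carbon attached to S7. In the isobutyl member it is an isobutyl group, a branched chain of four carbons joined through its methylene end. In the 3-chlorophenyl member it is a six-membered carbon ring joined directly, with chlorine at ring position three, counting from the point of attachment. Neither group sits on a reacting atom: each hangs from the carbon next to S7. Each product has no formal charges: S7 is bonded to that carbon and to Si4, and Si4 holds three hydrogens, the former H7 among them.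

Which barrier is the lower is said only for gaps over 1.0 kcal/mol; the energies at both levels rest on the geometries optimised at B3LYP-D3(BJ)/def2-SVP; the numbers compared are electronic energies in the gas phase; the zero of both barriers is the reactant at its lowest located minimum. At B3LYP-D3(BJ)/def2-SVP one finds a barrier of 18.6 kcal/mol for the isobutyl member and of 17.5 kcal/mol for the 3-chlorophenyl member; between the two lies a gap of 1.1 kcal/mol, the 3-chlorophenyl member being the lower. The isobutyl member comes to a barrier of 19.7 kcal/mol at B3LYP-D3(BJ)/def2-TZVP, the 3-chlorophenyl member to one of 18.7 kcal/mol; the gap, 1.0 kcal/mol, is too close to call. Going from B3LYP-D3(BJ)/def2-SVP to B3LYP-D3(BJ)/def2-TZVP, the barrier of the isobutyl member moves by +1.1 kcal/mol, that of the 3-chlorophenyl member by +1.2 kcal/mol; the gap between the two, counted as the 3-chlorophenyl member's barrier less the isobutyl member's, changes from -1.1 kcal/mol to -1.0 kcal/mol, by 0.1 kcal/mol. Over 123 counted pairs, made of 117 reactions of this class, by size, the median move is 1.3 kcal/mol for a barrier and 0.2 kcal/mol for a gap, and eight gaps of ten move by 0.4 kcal/mol or less; the order that is called at B3LYP-D3(BJ)/def2-SVP, in 50 pairs, stands at B3LYP-D3(BJ)/def2-TZVP in 41, is turned round in none and is too close to call in 9; the class's count takes in this pair too. If a further pair of this class is in question, the gap at B3LYP-D3(BJ)/def2-TZVP is estimated as the gap at B3LYP-D3(BJ)/def2-SVP, plus or minus 0.4 kcal/mol in eight cases of ten; against a gap's 0.2 kcal/mol, a barrier's own median move is 1.3 kcal/mol: twice as much or more; these numbers leave aside how near either level comes to the truth. For this pair the gap's move is 0.1 kcal/mol: within the 0.4 kcal/mol that covers eight cases of ten; and the order that is called at B3LYP-D3(BJ)/def2-SVP cannot be called at B3LYP-D3(BJ)/def2-TZVP.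

How often such an estimate holds was counted on some computed cases of the class; for further cases it may hold less often.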